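A: Start with the drawing, `CC(C)[C:1]1=[CH:4][C:7](=O)[C@H:9]1Cl`. C1 carries the isopropyl group and is double-bonded to C4. C4 carries one hydrogen, C7 is the carbonyl carbon, and C9 carries a chlorine and a hydrogen. The ring as drawn is four-membered.

B: Which group sits on the bond that has to go?

A: The chlorine, on C9. C7-C9 breaks, and that bond joins the carbonyl carbon to the chlorine-bearing carbon. C7-C4 rises to a double bond, C1-C9 rises to a double bond, and C4-C1 drops to a single bond. C7 then stands as a ketene carbon with its oxygen, and C9 stands as an alkene carbon with its chlorine.

B: So where is the fork, if the bonds are the same?

A: In the geometry of the new alkene. The Z-alkene path is `CC(C)[C:1]1=[CH:4][C:7](=O)[C@H:9]1Cl>>CC(C)/[C:1]([CH:4]=[C:7]=O)=[CH:9]/Cl`, and the E-alkene path is `CC(C)[C:1]1=[CH:4][C:7](=O)[C@@H:9]1Cl>>CC(C)/[C:1]([CH:4]=[C:7]=O)=[CH:9]\Cl`. The reactants as drawn are mirror images, but either enantiomer can take either path.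

B: What would one expect from the structures alone?

A: The forecaster reasoned that the two paths would be two senses of rotation at C9. The forecaster argued that chlorine would carry lone pairs and would prefer to turn outward in the opening. The forecaster reasoned that an inward chlorine would push its lone pairs against the filled part of the developing system. The forecaster judged that the E-alkene path would be the outward mode and the Z-alkene path the inward one. The forecaster expected that the E-alkene path would have the lower barrier. The forecaster guessed a size for the gap between them.

B: Now the energies.

A: Barriers are counted from the reactant at its lowest located minimum; unless something else is named they are given in electronic energy, in the gas phase, at ωB97M-V/def2-TZVP//B3LYP-D3(BJ)/def2-SVP. On the two barriers, the blind forecast that the E-alkene path would have the lower barrier holds: the barrier in electronic energy above the reactant at its lowest located minimum at ωB97M-V/def2-TZVP//B3LYP-D3(BJ)/def2-SVP in the gas phase on the E-alkene path, 25.4 kcal/mol, is lower than that on the Z-alkene path, 35.4 kcal/mol. The blind forecast of 5.0 kcal/mol for the gap by which the E-alkene path would lie below the other, both barriers taken in electronic energy above the reactant at its lowest located minimum at ωB97M-V/def2-TZVP//B3LYP-D3(BJ)/def2-SVP in the gas phase, came out 5.0 kcal/mol too small.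

B: And the verdict on the pair?

A: The E-alkene path is favoured over the Z-alkene path, of the paths computed, and the barrier in electronic energy above the reactant at its lowest located minimum at ωB97M-V/def2-TZVP//B3LYP-D3(BJ)/def2-SVP in the gas phase of the E-alkene path lies 10.0 kcal/mol below that of the Z-alkene path.

B: What of the reactant and product on each path?

A: Across the whole step, the reaction energy in electronic energy between the separate, relaxed molecules of the two sides at ωB97M-V/def2-TZVP//B3LYP-D3(BJ)/def2-SVP in the gas phase on the Z-alkene path, -0.7 kcal/mol, is lower than that on the E-alkene path, 1.6 kcal/mol.

B: And with the functional used for the geometries?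

A: With that functional, the barrier in electronic energy above the reactant at its lowest located minimum at B3LYP-D3(BJ)/def2-SVP in the gas phase on the E-alkene path, 22.5 kcal/mol, is lower than that on the Z-alkene path, 33.4 kcal/mol.

B: What do the two transition states look like?

A: Bond orders are Wiberg bond orders in the IAO basis, at B3LYP-D3(BJ)/def2-SVP. C7-C9 has covered 62% of the way to its product bond order at the Z-alkene transition state, and the Z-alkene transition state is late. On the other path, C7-C9 has covered 57% of the way to its product bond order at the E-alkene transition state, and the E-alkene transition state is central.

B: Side by side?

A: The share of its change in bond order that C7-C9 has made at the Z-alkene transition state, 62%, and that at the E-alkene transition state, 57%, are about the same.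

B: And the distances themselves?

A: C7-C9 at the Z-alkene transition state, 2.17 Å, is longer than that bond at the E-alkene transition state, 2.10 Å.

B: Does the distance at the transition state go along with the barrier here?

A: In this pair the lower barrier in electronic energy above the reactant at its lowest located minimum at ωB97M-V/def2-TZVP//B3LYP-D3(BJ)/def2-SVP in the gas phase goes with the shorter C7-C9 distance at the transition state.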